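Trust nothing yet except the drawing: `CC/[CH:3]=[N+:6](/C)[CH2-:8].CS[C:1]#[C:7]C>>CC[C@H:3]1[N:6](C)[CH2:8][C:1](SC)=[C:7]1C`. C3 bears an ethyl group and one hydrogen, and a double bond joins it to N6. N6 carries the positive charge and a methyl group, and it holds C8 as well. C8 is a methylene end with the negative charge. The left molecule therefore offers three atoms in a row, C3, N6 and C8, with formal charges drawn on two of them. The other molecule is an alkyne: C1 bears a methylthio group, and C7 bears a methyl group. Two bonds form, C3-C7 and C8-C1. C3-N6 drops to a single bond. C1 and C7 stay joined, drawn triple on the left of the arrow and double on the right. On the right stands a five-membered ring holding one nitrogen, and its double bond carries the methylthio group at one carbon and the methyl group at the other. The ethyl group stays on its carbon, a stereocentre as drawn.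

As drawn, from left to right, this step is a 1,3-dipolar cycloaddition of an azomethine ylide to an alkyne.

A drawing fixes connections and formal charges alone. Lengths and energies have to come from the calculation, and a sceptic asks on what terms. Here the level is B3LYP-D3(BJ)/def2-SVP in the gas phase, energies are told in electronic energy and a barrier is measured from the complex of the two partners, save where something else is named. Bond orders are Wiberg bond orders in the IAO basis.

Where does the transition state lie? The transition state is reached at 25% of the stretch of the path in which the bonds change. How long are C3-C7 and C8-C1 at that place? 25% into the stretch of the path in which the bonds change, the electronic energy at B3LYP-D3(BJ)/def2-SVP in the gas phase stands at 3.6 kcal/mol above the complex of the two partners; C3-C7 is 2.46 Å long (bond order 0.21), C8-C1 is 2.58 Å long (0.18). How high is that climb, and what does a second level of theory make of it? The calculation gives a 3.6 kcal/mol barrier at B3LYP-D3(BJ)/def2-SVP in the gas phase, in electronic energy, above the complex of the two partners. Beside it stands a 4.6 kcal/mol barrier at ωB97M-V/def2-TZVP//B3LYP-D3(BJ)/def2-SVP in the gas phase, in electronic energy, above the complex of the two partners. How far have the two forming bonds come at the transition state? At the transition state the two forming bonds stand, on average, at 18% of their change in bond order; under 40% counts as early and over 60% as late, so it is early; the per cent of the stretch measures something else, the place on the way. The path runs in one stage.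

Then how long do C3-C7 and C8-C1 become? 97% into the stretch of the path in which the bonds change, the electronic energy at B3LYP-D3(BJ)/def2-SVP in the gas phase stands at 55.6 kcal/mol below the complex of the two partners; C3-C7 is 1.58 Å long (bond order 0.94), C8-C1 is 1.60 Å long (0.95). Yet at 97% of that stretch the path is not yet at its end: the energy there lies 20.7 kcal/mol above the minimum at the product end of the path. The step as a whole carries a -76.3 kcal/mol reaction energy at B3LYP-D3(BJ)/def2-SVP in the gas phase, in electronic energy, between the minima at the two ends of the path.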